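Look at the reaction as drawn, and start with what sits on and next to the reacting atoms: `Cl[C:8]#[N+:5][O-:1].CO[C:7]1=[CH:2]CCCC1>>CO[C@:7]12CCCC[C@H:2]1[O:1][N:5]=[C:8]2Cl`. What do you see in the left-hand partner? In `Cl[C:8]#[N+:5][O-:1]`, the carbon C8 carries a chlorine atom and is joined to N5 by a triple bond. N5 has a formal positive charge and is joined to O1, which has a formal negative charge and bears no further group. And the other partner? The alkene `CO[C:7]1=[CH:2]CCCC1` is a ring of six carbons with one double bond. That double bond is C7-C2. C7 carries a methoxy group and, as its ring neighbour, a methylene group, and it has no hydrogen. C2 carries one hydrogen and also has a methylene group as its ring neighbour. You therefore have two different alkene carbons: one with an oxygen substituent, the other with a hydrogen.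

Now read the right-hand side, `CO[C@:7]12CCCC[C@H:2]1[O:1][N:5]=[C:8]2Cl`. Where have the groups gone? The chlorine is still on C8, the methoxy group is still on C7, and the hydrogen is still on C2. The formal charges on N5 and O1 are gone. C7 now has four bonds to heavy atoms: to the methoxy oxygen, C8, C2 and its ring methylene group.

As drawn, from left to right, this step is a 1,3-dipolar cycloaddition of a nitrile oxide to an alkene.

Which bonds change, as you can read them from the two sides? Two bonds form. C8-C7 is a new bond, and it joins the chlorine-bearing carbon to the methoxy-bearing carbon. O1-C2 is the other new bond, and it joins the oxygen of the first partner to the hydrogen-bearing carbon. C7-C2 drops to a single bond. C8-N5 is drawn triple in the reactant and double in the product. What holds the atoms together at the saddle point? There the reacting atoms C8, N5, O1, C2 and C7 form a ring of five atoms. How far have C8-C7 and O1-C2 come at that point?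

Counted from the complex of the two partners, the energies are electronic, at B3LYP-D3(BJ)/def2-SVP in the gas phase; how far a bond has come is measured by the share made of its change in Wiberg bond order from end to end of the path. This step's barrier is 13.9 kcal/mol and its reaction energy -42.0 kcal/mol. The saddle point in numbers: C8-C7 2.25 Å (bond order 0.26) and O1-C2 2.39 Å (bond order 0.21). At the saddle point the two forming bonds have come 26% of their way on the mean; its class, 1,461 steps computed alike, has a median of 26%, with eight of ten from 21% to 31%: this step lies inside that span. Cut in two at their median reaction energy, -34.6 kcal/mol, these steps part so: the more downhill half has its saddle points at a median of 24%, the other half at 29%: in this class the bonds have come less far at the saddle points of the more downhill steps; this step is of the more downhill half. Three classes, computed alike and ordered by their median reaction energies, each with that median and, behind it, the median of how far the bonds have come at its saddle points: this step's own class, 1,461 steps: -34.6 kcal/mol, 26%; 45 steps of the kind a 1,3-dipolar cycloaddition of an azimine to an alkene: -26.9 kcal/mol, 39%; 67 steps of the kind a [1,7]-sigmatropic hydrogen shift: -3.7 kcal/mol, 49%. A next step of this step's class has 5 points to allow for around the class's median: eight of ten or more of its steps keep within that; less far the more downhill that next step is. B3LYP-D3(BJ)/def2-SVP puts this step's reaction energy too high: on the same geometries ωB97M-V/def2-TZVP gives -52.2 kcal/mol. At ωB97M-V/def2-TZVP the median reaction energy for this step's class would be about -45 kcal/mol in place of -34.6 kcal/mol.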